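`Cl[CH2:1][C:2]([CH:8]=[N+:7]=[N-:4])=[O:9]>>[N:4]#[N:7].Cl[CH2:1][CH:8]=[C:2]=[O:9]`

`O=[C:2]([CH:8]=[N+:7]=[N-:4])[CH2:1]c1ccncc1>>[N:4]#[N:7].O=[C:2]=[CH:8][CH2:1]c1ccncc1`

The two reactions drawn here belong to one class: read from left to right, each is a Wolff rearrangement.

One group is swapped between the two structures: the chloro member carries a chlorine atom on C1, and the 4-pyridyl member carries a pyridine ring there, joined through the ring carbon opposite the ring nitrogen. The rest of the molecule is the same in both. Each starting material is a diazo ketone. C2 is the carbonyl carbon, double-bonded to O9, and it holds C1, a methylene carbon, on one side and C8, the diazo carbon with its one hydrogen, on the other. C8 is bonded to N7, and N7 to the end nitrogen N4. In both reactions two bonds break, C8-N7 and C1-C2, and one forms, C1-C8. So the methylene carbon C1 shifts from C2 to C8, taking its group with it, C2-C8 rises to a double bond, and N4-N7 rises to a triple bond. The swapped group sits directly on C1, an atom that loses one bond and gains another, and its own bond to C1 stays intact. The products are dinitrogen, made of N4 and N7, and a ketene, with C2 double-bonded to both O9 and C8, and with C8 bearing C1 and its group.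

For either member a barrier is the height above the reactant at its lowest located minimum; a gap is called only where it is larger than 1.0 kcal/mol; each structure is the one optimised at B3LYP-D3(BJ)/def2-SVP, whatever the level of its energy; every barrier below is an electronic energy in the gas phase.

At B3LYP-D3(BJ)/def2-SVP the barrier is 49.0 kcal/mol for the chloro member and 43.6 kcal/mol for the 4-pyridyl member; the 4-pyridyl member's is the lower by 5.4 kcal/mol.

The chloro member's barrier stands at 38.0 kcal/mol and the 4-pyridyl member's at 34.0 kcal/mol at ωB97M-V/def2-TZVP; the 4-pyridyl member's is the lower by 4.0 kcal/mol.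

Between B3LYP-D3(BJ)/def2-SVP and ωB97M-V/def2-TZVP the two barriers move by -11.0 kcal/mol (the chloro member) and -9.6 kcal/mol (the 4-pyridyl member); taken as the 4-pyridyl member's barrier less the chloro member's, the gap is -5.4 kcal/mol at B3LYP-D3(BJ)/def2-SVP and -4.0 kcal/mol at ωB97M-V/def2-TZVP, a move of 1.4 kcal/mol.

Across 65 counted pairs of 69 reactions in this class, 10.3 kcal/mol is the median size of a barrier's move and 1.4 kcal/mol that of a gap's; eight of ten gaps move by 2.6 kcal/mol or less; of the 24 pairs with a called gap at B3LYP-D3(BJ)/def2-SVP the order is the same at ωB97M-V/def2-TZVP for 18, the other way round for 1 and too close to call for 5; the class's count takes in this pair too.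

Where a further pair of the class comes in, the gap at ωB97M-V/def2-TZVP is estimated as the gap at B3LYP-D3(BJ)/def2-SVP, plus or minus 2.6 kcal/mol in eight cases of ten; a barrier by itself moves by 10.3 kcal/mol in the median, at least twice as far as a gap (1.4 kcal/mol); these numbers are on the change of level alone, not on how true either level is.

This pair's gap moves by 1.4 kcal/mol, within the allowance of 2.6 kcal/mol; the 4-pyridyl member has the lower barrier at B3LYP-D3(BJ)/def2-SVP and at ωB97M-V/def2-TZVP alike: the order holds.

How often such an estimate holds was counted on some computed cases of the class; for further cases it may hold less often.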